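Here is the drawing: `CC(Nc1c(nc2c[c:4]([Cl:8])c(c(c2n1)[N+](=O)[O-])Cl)S(=O)(=O)C)C.c1cn[n-:7]c1>>CC(C)Nc1nc2c([N+](=O)[O-])c(Cl)[c:4](cc2nc1S(=O)(=O)C)-[n:7]1nccc1.[Cl-:8]`. The forecaster thought at once of an anion meeting a very electron-poor arene. In kind, the step is an attack by an anion on an aromatic carbon that bears a halogen. In the substrate, C4 carries Cl8, the next ring carbon carries the second chlorine, and the carbon beyond that carries the nitro group. The other ring of the pair holds two nitrogens, an isopropylamino group and a methylsulfonyl group. The pyrazolide has its formal charge on N7, next to the other nitrogen of its five-membered ring. Two bonds change: C4-N7 forms and C4-Cl8 breaks.

The forecaster reasoned that the nitro group would help C4 mainly through induction from its meta position. It reasoned that negative charge from attack at C4 could spread through the ring-fusion carbon para to C4 into the pyrazine ring. The forecaster expected the ring nitrogens and the sulfone to stabilise that charge. Chloride should leave well, and pyrazolide should be a stabilised nitrogen anion, so the forecaster expected a concerted or nearly concerted step. The forecaster pictured a transition state with the C4-N7 bond well formed but long and with C4-Cl8 only moderately stretched. The forecaster reasoned that the two partners should bind to each other first. It reasoned that this binding should raise the barrier somewhat. The forecaster argued that strong activation and the stabilised charge should hold the barrier down.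

Now for the calculation. Both geometries and energies rest on OrbMol v2, a neural network potential. The scale is gas-phase electronic energy, from the complex of the two partners. The step as a whole comes out with a reaction energy of -18.2 kcal/mol from start to end of the path, the products staying together as one complex. This step has a barrier of 24.9 kcal/mol. The blind guess of 11.0 kcal/mol for the barrier lay 13.9 kcal/mol too low. Just one starting arrangement and conformer of the partners was followed.

Next, the two changing bonds. Wiberg bond orders and charges are from GFN2-xTB. The transition state carries a C4-N7 bond order of 0.38 at the saddle beside a C4-Cl8 bond order of 0.94. For distances, the product shows C4-N7 measuring 1.42 Å at the path's product end, and the reactant shows C4-Cl8 measuring 1.73 Å in the path's first minimum. The saddle point has C4-N7 at 1.97 Å at the transition state. The forecast of 1.85 Å for C4-N7 was 0.12 Å too short. Beside it stands C4-Cl8 measuring 1.77 Å at the saddle point. The forecast of 2.08 Å for C4-Cl8 turned out 0.31 Å too long. The potential was trained to match ωB97M-V/def2-TZVPD. The energy of the saddle point was lowered by three tenths of a kcal/mol, to match DFT on similar steps.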